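Student: If I quote a barrier for this formyl shift, how much does the number depend on the level I name with it?

Tutor: Let us look at the step before we look at any energy. The reactant is `C/[C:5](O)=[N:8]/[CH:7](C)[CH:3]=O`. C5 carries a methyl group and a hydroxyl group and is drawn with a double bond to N8. N8 is singly bonded to C7, and C7 holds a methyl group, a hydrogen and the formyl carbon C3. The product is `C[C:5](O)(/[N:8]=[CH:7]\C)[CH:3]=O`. There the formyl carbon sits on C5, next to the methyl and hydroxyl groups that were already on that atom, while C7 keeps only its methyl group and its hydrogen.

Reading the two drawings side by side gives the bond changes. C7-C3 breaks and C5-C3 forms, so the formyl group travels across the nitrogen from one carbon neighbour to the other. C5-N8 drops to a single bond and C7-N8 rises to a double bond, so the double bond to nitrogen changes sides. At the saddle point the reacting atoms C3, C5, N8 and C7 form a ring of four atoms.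

The saddle point and the minima on both sides of it were optimised at B3LYP-D3(BJ)/def2-SVP in the gas phase. The other levels are single points on those same structures. Two things are open. What does going to each of the other levels do to the barrier? And how high is the barrier at each of them?

One convention comes before any energy: unless something else is named, an energy here is an electronic energy at B3LYP-D3(BJ)/def2-SVP in the gas phase, and a barrier is counted from the minimum at the reactant end of the path.

Take the shifts to begin with, staying with the same basis set for the opening comparison. In the calculation, set against B3LYP-D3(BJ)/def2-SVP, B3LYP/def2-SVP//B3LYP-D3(BJ)/def2-SVP moves the barrier, counted from the minimum at the reactant end of the path, by 0.6 kcal/mol, which counts as about the same, both in electronic energy in the gas phase. Next comes the level that differs in both parts of its name: set against B3LYP-D3(BJ)/def2-SVP, ωB97M-V/def2-TZVP//B3LYP-D3(BJ)/def2-SVP raises the barrier, counted from the minimum at the reactant end of the path, by 2.2 kcal/mol, both in electronic energy in the gas phase.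

Now the barriers themselves, which is what you will actually write down beside the name of a level: with the saddle point and the minima on both sides kept as optimised at B3LYP-D3(BJ)/def2-SVP, the barrier in electronic energy above the minimum at the reactant end of the path in the gas phase comes to 72.5 kcal/mol at B3LYP-D3(BJ)/def2-SVP, 73.0 kcal/mol at B3LYP/def2-SVP and 74.6 kcal/mol at ωB97M-V/def2-TZVP.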